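What could the forecaster see, and what could it not? It had the drawn structures and the list of bonds that change, and it had no number from the calculation. The drawing is this: `N(C(=O)C)[C@H]1C=C/[C:3](=[CH:5]/[CH:4]NC([C@H](/C=C2\CC[C@H](C=C2)NC)NC(C)=O)=O)CC1.O=C(OC)[CH:9]=[CH2:1]>>C(=C1/CC[C@H](C=C1)NC)/[C@H](NC(C)=O)C(=O)N[C@@H:4]([CH2:1][CH:9]C(=O)OC)/[CH:5]=[C:3]1/C=C[C@@H](CC1)NC(=O)C`. As drawn, the step is an addition of a carbon radical to an alkene bearing an acceptor group. The substrate has its radical centre at C4, which is bonded to the amide nitrogen and to C5, and C5 is double-bonded to C3. C1 and C9 are the two alkene carbons of the methyl acrylate, and C9 bears the ester group. C4-C1 forms and C1-C9 falls to a single bond, and the product has its radical centre at C9. A drawing holds no energy and no distance, so both have to be reasoned toward.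

What has to be known about the radical at C4? The forecaster reasoned that this radical would be strongly stabilised. It reasoned that the amide nitrogen could donate its lone pair into C4, though the carbonyl would tie that pair up in part. It also thought that the spin would spread through C5 and C3 into the ring alkene. Forming the new bond was expected to give up nearly all of this delocalisation. The forecaster expected only the stabilisation of a radical next to an ester in return. It concluded that the barrier would stand above that of a simple alkyl radical.

What might offset this? The forecaster argued that polar charge transfer from a nucleophilic radical to the electron-poor acrylate would lower the barrier. Attack at the terminal carbon C1 should help as well. And how long should the forming bond be? The forecaster expected C4-C1 at the saddle to be slightly shorter than for very reactive radicals.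

Now the numbers have to answer. Gas-phase electronic energy is meant, counted from the partners' complex. The neural network potential OrbMol v2 produced coordinates and energies.

What is the energy balance between the two sides? The calculation finds a reaction energy of 3.8 kcal/mol, from start to end of the path. And how high is the climb? The step carries a 19.6 kcal/mol barrier. The blind guess of 14.0 kcal/mol for the barrier proved 5.6 kcal/mol too low. The barrier is counted from one conformer and arrangement of the partners, and a lower one may exist.

What do the bonds look like in the three pictures? The alkene of the acrylate shows a C1-C9 separation of 1.32 Å in the path's first minimum, a C1-C9 distance of 1.38 Å at the saddle point and a C1-C9 distance of 1.48 Å at the path's product end. On the substrate side, the link next to the radical centre has C4-C5 measuring 1.36 Å in the path's first minimum, a C4-C5 distance of 1.44 Å at the saddle and a C4-C5 distance of 1.50 Å at the end of the path. Beside it stand a C5-C3 distance of 1.41 Å at the reactant end of the path, a C5-C3 distance of 1.35 Å at the saddle and a C5-C3 distance of 1.33 Å at the product end.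

One question remains, the new bond itself, with C4-C1 at 1.56 Å at the product end of the path and a C4-C1 distance of 2.06 Å at the saddle point. The guess of 2.25 Å for C4-C1 ended up 0.19 Å too long. The potential was built to copy ωB97M-V/def2-TZVPD.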